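`[CH:9]#[N+:5][NH-:1].CC[C:4](C)=[CH2:2]>>CC[C@:4]1(C)[CH:9]=[N:5][NH:1][CH2:2]1`

`[CH:9]#[N+:5][NH-:1].CCO[C:4](C)=[CH2:2]>>CCO[C@@:4]1(C)[CH:9]=[N:5][NH:1][CH2:2]1`

Taken from left to right as drawn, the one reaction is a 1,3-dipolar cycloaddition of a nitrile imine to an alkene and so is the other.

One group separates the two members: where the ethyl member has an ethyl group, the ethoxy member has an ethoxy group, joined through its oxygen. On the left-hand side of each reaction stand two molecules: a nitrile imine, with C9 triple-bonded to N5, a positive charge on N5 and a negative charge on N1, and an alkene whose double bond C4-C2 joins a terminal methylene carbon, C2, to C4, which also carries a methyl group. On the right-hand side stands one molecule, a five-membered ring of C4, C9, N5, N1 and C2. Two bonds are new there: C9-C4 and N1-C2. C4-C2 drops to a single bond. C9-N5 is a double bond on this side, and the formal charges on N5 and N1 are gone. None of the bonds on the left-hand side is gone entirely. The changed group sits directly on C4, an atom whose bonds change, on both sides of the reaction; on the right-hand side C4 is a ring atom.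

A reaction energy is, for both members, the difference between the separate, relaxed molecules of the two sides, left-hand side subtracted from right-hand side; structures are not part of the comparison: reactants and products are those of B3LYP-D3(BJ)/def2-SVP, and so are the harmonic frequencies; only the kind of energy changes; level and medium stay B3LYP-D3(BJ)/def2-SVP and the gas phase; two reaction energies within 1.0 kcal/mol of each other are too close to call; otherwise the more negative one is named as the lower; free energy is meant at 298.15 K, with each molecule as an ideal gas at 1 atm; where two molecules become one, the free motion of two is traded for vibration in one, and the entropy so lost puts the reaction energy in free energy above the electronic one.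

The ethyl member's reaction energy in electronic energy amounts to -60.4 kcal/mol, the ethoxy member's to -55.8 kcal/mol: a difference of 4.6 kcal/mol, and the ethyl member lies lower.

In free energy the ethyl member shows a reaction energy of -41.4 kcal/mol, the ethoxy member one of -37.6 kcal/mol; the ethyl member's reaction energy is the lower of the two, by 3.8 kcal/mol.

The difference, the ethoxy member's reaction energy less the ethyl member's, is what a formal exchange would cost or give: the ethoxy member's reaction forwards together with the ethyl member's backwards.

Between electronic energy and free energy the shifts in reaction energy are +19.0 kcal/mol for the ethyl member, +18.2 kcal/mol for the ethoxy member; the difference was +4.6 kcal/mol and becomes +3.8 kcal/mol: a change of 0.8 kcal/mol.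

Within the class (149 counted pairs from 178 reactions), one reaction energy shifts by 19.2 kcal/mol and a pair's difference by 0.4 kcal/mol (median sizes); in eight pairs out of ten the difference changes by 0.8 kcal/mol at most; ranking is possible in electronic energy for 101 pairs: in free energy the ranking comes out the same in 93, opposite in none, too close to call in 8; that count includes this pair.

For one more pair from the class, no correction is applied: the difference in electronic energy is taken over in free energy, and eight times out of ten that misses by 0.8 kcal/mol or less; the ranking is kept in 93 of 101 ranked pairs; the 0.4 kcal/mol of a difference compares with 19.2 kcal/mol for a reaction energy on its own: at least double; the 0.8 kcal/mol reflects how the differences scatter, not how accurate the harmonic treatment is.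

For this pair the rule is off by 0.8 kcal/mol, a miss within the 0.8 kcal/mol that covers eight pairs in ten; the ethyl member stays the lower member, in electronic energy and in free energy.

How often such an estimate holds was counted on some computed cases of the class; for further cases it may hold less often.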